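Exam question: for the step `CC(C)/[C:8](C)=[N:2]\[C:3](=O)[NH:6]C>>CC(C)[C:8](C)([N:2]=[C:3]=O)[NH:6]C`, which bonds change at the reacting atoms, and how high is its barrier?

In the reactant, C8 carries a methyl group and an isopropyl group and is joined by a double bond to N2. N2 has C3, the carbon of a carbonyl group, as its second neighbour. C3 also bears N6, and N6 carries one hydrogen and a methyl group. In this step, as in every member of its class, a carbon-nitrogen bond forms, a carbon-nitrogen bond breaks, a carbon-nitrogen single bond becomes a double bond and a carbon-nitrogen double bond becomes a single bond; the members are steps that start from one molecule, all from a public data set and recomputed here. The sorting looks at the changing bonds and at which of them share an atom, at nothing beyond in the molecule; the members hold up to 10 non-hydrogen atoms.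

The reactant is a urea in which one of the two nitrogens, N2, is also the nitrogen of an imine, with C8 as the imine carbon. The other nitrogen, N6, is the atom that changes partner. N6-C8 forms, so the imine carbon receives the nitrogen that stood on C3. N6-C3 breaks, and C3 is left with N2 and the oxygen as its neighbours. In the same step C8-N2 drops to a single bond and C3-N2 rises to a double bond. At the saddle point N6, C3, N2 and C8 form a ring of four atoms. The product is an isocyanate. New in it are the isocyanate group, with C3 bearing N2 and the oxygen by double bonds, and the carbon C8, which now bears four different groups: the methyl group, the isopropyl group, the methylamino nitrogen N6 and the isocyanate nitrogen N2.

The two barriers told here count from the minimum at the reactant end of the path; in this class one molecule passes through the saddle point; all at B3LYP-D3(BJ)/def2-SVP in the gas phase, the geometries and harmonic frequencies too. The energy that vibrations keep at absolute zero, the zero-point energy, differs between starting point and saddle point: that difference is added to the electronic barrier. For this step the calculation gives 43.7 kcal/mol in electronic energy and 42.6 kcal/mol with zero-point energy: its correction is -1.1 kcal/mol. Among 99 steps of this class the correction runs from -2.5 kcal/mol to -0.8 kcal/mol in four cases of five, with -1.6 kcal/mol as its median; the step told here lies inside that range. To estimate a further step of this class, take 1.6 kcal/mol off its electronic barrier and expect to be within 0.9 kcal/mol, as for at least four in five counted steps. The rule's answer for this step is 42.1 kcal/mol, the calculated barrier 42.6 kcal/mol; they part by 0.5 kcal/mol: inside the margin.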